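The bonds to be made in `C[C:7](C#N)=[N+:2]=[N-:4].CS(=O)(=O)[C:8]#[N:6]>>CS(=O)(=O)[C:8]1=[N:6][N:4]=[N:2][C@:7]1(C)C#N` are C7-C8 and N4-N6. As drawn, from left to right, this step is a 1,3-dipolar cycloaddition of a diazo compound to a nitrile.

In the diazo compound `C[C:7](C#N)=[N+:2]=[N-:4]`, C7 carries a methyl group and a cyano group and has no hydrogen on it. C7 is double-bonded to N2, which bears the formal plus charge, and N2 is double-bonded to the end nitrogen N4, which bears the formal minus charge. In the nitrile `CS(=O)(=O)[C:8]#[N:6]`, C8 is triple-bonded to N6. C8 also carries a methylsulfonyl group, attached through sulfur, and that sulfur holds two oxygens and a methyl group. The cyano group on C7 is a nitrile too, but none of its atoms is labelled, and it stays as it is.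

The reacting atoms are the two ends of the chain C7, N2, N4 and the two ends of the triple bond. C7 bonds to C8, and N4 bonds to N6. As drawn, no bond is lost outright. C7-N2 drops to a single bond, and C8-N6 goes from a triple to a double bond.

The product `C[C@:7]1(C#N)[N:2]=[N:4][N:6]=[C:8]1S(C)(=O)=O` has a new five-membered ring with three nitrogens in a row and two carbons, and the formal charges are gone. C7 is now a ring carbon with four single bonds, drawn as a stereocentre, and it keeps its methyl and cyano groups. C8 bears the methylsulfonyl group and stands in the ring as the carbon of the double bond to N6.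

Gas phase, electronic energies, barriers from the separated molecules; the geometries come from B3LYP-D3(BJ)/def2-SVP. Between B3LYP-D3(BJ)/def2-SVP and B3LYP-D3(BJ)/def2-TZVP this step's barrier moves by +5.6 kcal/mol: from 5.2 kcal/mol to 10.8 kcal/mol. In its class, 47 steps computed alike, the same change comes to +3.2 kcal/mol in the median and to between +2.3 kcal/mol and +7.0 kcal/mol in eight of ten: this step lies inside that span. The barrier at B3LYP-D3(BJ)/def2-SVP with the class's median added came within 3.8 kcal/mol of the barrier at B3LYP-D3(BJ)/def2-TZVP in eight of ten or more of these steps: allow for as much on a next step of the class. For this step the sum is 8.4 kcal/mol and the barrier at B3LYP-D3(BJ)/def2-TZVP 10.8 kcal/mol: 2.4 kcal/mol apart, within the allowance; taken as it is, the barrier at B3LYP-D3(BJ)/def2-SVP misses that at B3LYP-D3(BJ)/def2-TZVP by 5.6 kcal/mol; this step is itself among the 47 steps counted.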